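The step as drawn is `COC[C@@H:9](C)[CH2:8][O:5][CH:2]=[O:3]>>COC[C:9](C)=[CH2:8].[O:5]=[CH:2][OH:3]`. In the reactant `COC[C@@H:9](C)[CH2:8][O:5][CH:2]=[O:3]`, a formate ester, C9 is a stereocentre and bears H9, a methyl group, a methoxymethyl group and the methylene carbon C8. C8 carries the ester oxygen O5, and O5 is bonded to the formyl carbon C2, whose carbonyl oxygen is O3. C2 also bears a hydrogen of its own. No atom in the drawn structures carries a formal charge. As drawn, from left to right, this step is an ester pyrolysis (syn elimination of an acid from a carboxylic or carbonic ester). One molecule goes in and two come out. H9 is the atom that changes partners: H9-C9 breaks and H9-O3 forms, so the hydrogen passes from carbon to the carbonyl oxygen. C8-O5 breaks, and this cuts the formate unit away from the carbon chain. C9-C8 rises to a double bond. O5-C2 rises to a double bond, and C2-O3 drops to a single bond. The two oxygens of the formate unit therefore exchange roles: O5, the ester oxygen of the reactant, becomes a carbonyl oxygen, and O3, the carbonyl oxygen of the reactant, becomes a hydroxyl oxygen. At the saddle point the reacting atoms H9, O3, C2, O5, C8 and C9 form a ring of six atoms. The products are the alkene `[CH2:8]=[C:9](C)COC`, in which C9 is no longer a stereocentre and C8 is a terminal methylene end, and formic acid, `[O:5]=[CH:2][OH:3]`. The methyl group, the methoxymethyl group and the hydrogen on C2 stand on the same atoms on both sides of the reaction. Geometries from B3LYP-D3(BJ)/def2-SVP; on them electronic energies in the gas phase, barriers from the reactant at its lowest located minimum. 56.6 kcal/mol at M06-2X/def2-TZVP, 53.9 kcal/mol at ωB97M-V/def2-TZVP: this step's barrier moves by -2.7 kcal/mol between the two. Its class, 151 steps computed alike, has a median of -2.5 kcal/mol for that change, with eight of ten from -2.8 kcal/mol to -1.5 kcal/mol: this step lies inside that span. A next step of this class computed alike: its barrier at M06-2X/def2-TZVP plus the class's median, give or take 1.0 kcal/mol, is what to expect at ωB97M-V/def2-TZVP: it held in eight of ten or more of these steps. For this step the sum is 54.1 kcal/mol and the barrier at ωB97M-V/def2-TZVP 53.9 kcal/mol: 0.2 kcal/mol apart, within the allowance; without the median added the miss is 2.7 kcal/mol; this step is one of the 151 steps counted.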